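One group separates our two structures: we write `C#CC(C)(C)OC` for the methoxy member and `C#CC(C)(C)C1CC1` for the cyclopropyl member, and the methoxy group is exchanged for the cyclopropyl group on a carbon that also carries two methyl groups and the alkyne. Each of these alkynes meets the same partner, `O=C=C(Cl)Cl`. Let us draw the methoxy reaction in full, `O=[C:2]=[C:7](Cl)Cl.COC(C)(C)[C:3]#[CH:6]>>COC(C)(C)[C:3]1=[CH:6][C:7](Cl)(Cl)[C:2]1=O`, and beside it the cyclopropyl reaction, `O=[C:2]=[C:7](Cl)Cl.CC(C)(C1CC1)[C:3]#[CH:6]>>CC(C)(C1CC1)[C:3]1=[CH:6][C:7](Cl)(Cl)[C:2]1=O`. Two bonds form, C7-C6 and C2-C3. The product is drawn with a four-membered ring. The changed group stands on neither of the atoms that gain a bond; its carbon is the neighbour of C3.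

That leaves us two open questions. What does this one exchange, made one carbon away from a reacting atom, do to the barrier? And does the bond at C3, the reacting atom nearest the change, come along differently from the bond at C6?

Let us settle our terms: here the level is ωB97M-V/def2-TZVP//B3LYP-D3(BJ)/def2-SVP in the gas phase, energies are told in electronic energy and a barrier is measured from the separated molecules, save where something else is named. For the barrier itself, the calculation finds that going from the cyclopropyl member to the methoxy member lowers the barrier in electronic energy above the separated molecules at ωB97M-V/def2-TZVP//B3LYP-D3(BJ)/def2-SVP in the gas phase by 1.4 kcal/mol, from 18.3 kcal/mol to 16.9 kcal/mol.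

Now we turn to the two transition states. C3 carries the carbon with the changed group, and the bond to ask about now is C2-C3. Here by bond order is meant the Wiberg bond order in the IAO basis, at B3LYP-D3(BJ)/def2-SVP. How far has C2-C3 come? The share of its change in bond order that C2-C3 has made at the transition state of the cyclopropyl member, 57%, is larger than that at the transition state of the methoxy member, 48%.

What about C7-C6, and how evenly do the two bonds change? The two members are about the same in the share of its change in bond order that C7-C6 has made and the synchronicity, all at the transition state. Which of the two new bonds has come further within each member? At the transition state of the methoxy member, C2-C3 is further along than C7-C6, and at the transition state of the cyclopropyl member, C7-C6 is less advanced than C2-C3. Taking the two new bonds as a pair, the mean share of their change in bond order that the two forming bonds have made at the transition state of the cyclopropyl member, 36%, is larger than that at the transition state of the methoxy member, 29%. Where on the path do these saddle points stand? The transition state is early in both members.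

Where does the step end? In the calculation, the reaction energy in electronic energy between the separate, relaxed molecules of the two sides at ωB97M-V/def2-TZVP//B3LYP-D3(BJ)/def2-SVP in the gas phase for the cyclopropyl member, -55.7 kcal/mol, is higher than that for the methoxy member, -56.9 kcal/mol.

We close on the barriers at the level of the geometries: the barrier in electronic energy above the separated molecules at B3LYP-D3(BJ)/def2-SVP in the gas phase for the cyclopropyl member, 10.7 kcal/mol, and that for the methoxy member, 9.8 kcal/mol, are about the same.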